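`C[C:4]#[N+:6][CH2-:9].C/[CH:1]=[CH:2]\C(F)(F)F>>C[C:4]1=[N:6][CH2:9][C@H:1](C)[C@@H:2]1C(F)(F)F`

`C[C:4]#[N+:6][CH2-:9].C/[CH:1]=[CH:2]\[N+](=O)[O-]>>C[C:4]1=[N:6][CH2:9][C@H:1](C)[C@@H:2]1[N+](=O)[O-]`

Taken from left to right as drawn, the one reaction is a 1,3-dipolar cycloaddition of a nitrile ylide to an alkene and so is the other.

Same in both, the trifluoromethyl member and the nitro member: the left-hand side holds the nitrile ylide, with a methyl on C4, a triple bond from C4 to N6, and N6 joined to the methylene carbon C9. N6 carries a formal plus and C9 a formal minus. Beside it stands an alkene, with a double bond between C1 and C2 and a methyl on C1. The right-hand side of each member is one molecule, built on a five-membered ring of four carbons and one nitrogen.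

Two bonds are new on the right-hand side: C4-C2 and C9-C1. No bond breaks as drawn. C2-C1 drops to a single bond. The carbon-nitrogen triple bond of the ylide is drawn double on the right-hand side, and the formal charges on N6 and C9 are gone.

One group is changed: C2 carries the trifluoromethyl group in the trifluoromethyl member, attached through its carbon, and the nitro group in the nitro member, attached through its nitrogen. On the left-hand side the group sits on C2 as an alkene carbon. On the right-hand side it sits on C2 as a ring carbon, bonded to both C4 and C1.

One definition serves both members: right-hand side less left-hand side, taken between the separate, relaxed molecules of the two sides; in the solvent model no structure is relaxed again: reactants and products stand as optimised in the gas phase; neither the kind of energy nor the level changes: each number is an electronic reaction energy at B3LYP-D3(BJ)/def2-SVP; reaction energies are ranked with their signs, the more negative being the lower, and not ranked at 1.0 kcal/mol or less apart.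

In the gas phase the trifluoromethyl member shows a reaction energy of -73.7 kcal/mol, the nitro member one of -72.6 kcal/mol: a difference of 1.1 kcal/mol, and the trifluoromethyl member lies lower.

For the reaction energy in a conductor-like polarizable continuum model of toluene the calculation returns -73.3 kcal/mol for the trifluoromethyl member and -72.2 kcal/mol for the nitro member, so that the trifluoromethyl member lies 1.1 kcal/mol lower.

Run the nitro member's reaction forwards and the trifluoromethyl member's backwards, on paper: the energy of that exchange is the nitro member's reaction energy less the trifluoromethyl member's.

The shifts from the gas phase to the conductor-like model of toluene are +0.4 kcal/mol (the trifluoromethyl member) and +0.4 kcal/mol (the nitro member); the difference is +1.1 kcal/mol both times: unchanged to the tenth.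

For this class the count runs over 149 pairs, which draw on 176 reactions: the median sizes are 0.3 kcal/mol for the shift of a reaction energy and 0.2 kcal/mol for the change of a difference; in eight pairs out of ten the change stays at 0.3 kcal/mol or less; for the 115 pairs that can be ranked in the gas phase, the ranking in the conductor-like model of toluene is the same in 113, reversed in none and too close to call in 2; this pair was itself counted.

If a further pair from the class is to be judged, carry the difference in the gas phase over unchanged; eight times out of ten the difference in the conductor-like model of toluene lies within 0.3 kcal/mol of that; of the 115 ranked pairs the ranking survives in 113; for a single reaction energy the median shift is 0.3 kcal/mol, above the difference's 0.2 kcal/mol yet under two times that; what is measured is the change of medium, not the error of the continuum model.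

The rule holds exactly here: the difference is the same to the tenth at both settings; and the trifluoromethyl member keeps the lower reaction energy from the gas phase to the conductor-like model of toluene.

How often such an estimate holds was counted on some computed cases of the class; for further cases it may hold less often.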